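Begin at the reactant end of the path, before any bond has started to change, and look at what stands in front of you. Two separate molecules lie at that end, and one molecule lies at the other: `CC(C)(C)[N+:9](=[CH2:3])[O-:4].CS[C:5]#[CH:8]>>CS[C:5]1=[CH:8][O:4][N:9](C(C)(C)C)[CH2:3]1`. As drawn, from left to right, this step is a 1,3-dipolar cycloaddition of a nitrone to an alkyne.

What is the first molecule? It is the nitrone `[CH2:3]=[N+:9]([O-:4])C(C)(C)C`. Its central atom, N9, carries a formal positive charge. N9 is double-bonded to the methylene carbon C3 and single-bonded to O4, and O4 carries a formal negative charge. The third substituent on N9 is a tert-butyl group, right next to both reacting ends of the nitrone.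

And the second molecule? It is the alkyne `[CH:8]#[C:5]SC`. C5 and C8 are the two carbons of its triple bond. C5 bears a methylthio group, attached through sulfur, and C8 is the terminal carbon, with one hydrogen on it.

Which atoms meet? Read the labels across to the product, `CS[C:5]1=[CH:8][O:4][N:9](C(C)(C)C)[CH2:3]1`. The methylene carbon C3 is now bonded to C5, the carbon with the sulfur on it, so C3-C5 is a new bond. O4 is now bonded to the terminal carbon C8, so O4-C8 is the other new bond. Two bonds form, and no bond breaks in the step as drawn. C3-N9 drops to a single bond, and C5-C8 drops to a double bond. N9-O4 is drawn as a single bond on both sides of the arrow.

What does the product look like atom by atom? It is one five-membered ring, which runs from C3 to C5, on to C8, on to O4, on to N9 and back to C3. The methylthio group still sits on C5, now a ring carbon of the double bond. C8 still has its hydrogen and now links C5 to O4. C3 is a ring methylene between N9 and C5. N9 still bears the tert-butyl group, and the formal charges on N9 and O4 are gone.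

Between the two ends of the path stands the saddle point, where the reacting atoms C3, C5, C8, O4 and N9 form a ring of five atoms.

A bond's progress is the share made of its change in Wiberg bond order from end to end of the path; the energies, electronic, in the gas phase, at B3LYP-D3(BJ)/def2-SVP, count from the complex of the two partners. The step has a barrier of 12.5 kcal/mol and a reaction energy of -41.5 kcal/mol. The saddle point in numbers: C3-C5 2.23 Å (bond order 0.32) and O4-C8 2.05 Å (bond order 0.35). 32%: so far, on the mean, the two forming bonds have come at the saddle point; over 223 steps of the class, computed alike, the median is 31%, and the middle eight tenths run from 28% to 33%: this step lies at the upper edge of that span, within a point of its end. These steps split at their median reaction energy, -43.3 kcal/mol: the more downhill half has its saddle points at a median of 29%, the other half at 32%: in this class the bonds have come less far at the saddle points of the more downhill steps; this step is of the less downhill half. Its class beside two others computed alike, in the order of their median reaction energies; each gives that median and the median of how far the bonds have come at the saddle points: this step's own class, 223 steps: -43.3 kcal/mol, 31%; 43 steps of the kind a 4 pi electrocyclic ring closure of a pentadienyl cation: -19.5 kcal/mol, 29%; 58 steps of the kind a 1,5-electrocyclisation of a vinyldiazo compound to a 3H-pyrazole: -2.4 kcal/mol, 41%. Eight of ten or more of the steps of this step's class keep within 3 points of its median; allow for as much on a next step of the class; less far the more downhill that next step is. At the more reliable ωB97M-V/def2-TZVP the median reaction energy for the 1,5-electrocyclisation of a vinyldiazo compound to a 3H-pyrazole would be about -9 kcal/mol in place of -2.4 kcal/mol.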